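`CO[C:9]1=[CH:7][CH:1]=[CH:2]C1.FC[CH:8]=[O:5]`

Note to self, for when I come back to this one. Start with what sits where. In the five-membered ring of the first partner, a methoxy group stands on C9. C9 is double-bonded to C7, C7 is joined to C1, and C1 is double-bonded to C2. A ring methylene links C2 back to C9, so the two ends of the diene, C9 and C2, are both next to that methylene. The partner molecule is an aldehyde: C8 is double-bonded to O5 and carries a fluoromethyl group.

The step as drawn: `CO[C:9]1=[CH:7][CH:1]=[CH:2]C1.FC[CH:8]=[O:5]>>CO[C@@:9]12C[C@@H:2]([CH:1]=[CH:7]1)[O:5][C@H:8]2CF`

As drawn, from left to right, this step is a hetero-Diels-Alder reaction of a diene with a heterodienophile.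

Reading across the arrow, two bonds form, C9-C8 and C2-O5. C9-C7, C1-C2 and C8-O5 each drop to a single bond, and C7-C1 rises to a double bond. In the product, the methoxy group still stands on C9, now next to the carbon bearing the fluoromethyl group. At the saddle point the reacting atoms form a ring of six atoms, and the transition state is endo.

The saddle point and the minima on both sides were optimised at B3LYP-D3(BJ)/def2-SVP, and the two other levels are single points on those geometries. So what is open? How much does the barrier differ from one level to the next, what is it at each level, and what does the reaction energy come to?

What follows is electronic energy at B3LYP-D3(BJ)/def2-SVP in the gas phase, with each barrier counted from the separated molecules, wherever nothing else is named.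

Take the shifts one level at a time. In electronic energy in the gas phase, the change from B3LYP-D3(BJ)/def2-SVP to ωB97X-D/6-311+G(d,p)//B3LYP-D3(BJ)/def2-SVP raises the barrier, counted from the separated molecules, by 6.1 kcal/mol. The remaining level gets the same treatment: in electronic energy in the gas phase, the change from B3LYP-D3(BJ)/def2-SVP to ωB97X-D/def2-TZVP//B3LYP-D3(BJ)/def2-SVP raises the barrier, counted from the separated molecules, by 8.1 kcal/mol.

Now for the height of the saddle point itself, in the same order: on the geometries optimised at B3LYP-D3(BJ)/def2-SVP, the saddle point's and those of the minima on both sides, the barrier in electronic energy above the separated molecules in the gas phase comes to 14.1 kcal/mol at B3LYP-D3(BJ)/def2-SVP, 20.2 kcal/mol at ωB97X-D/6-311+G(d,p) and 22.2 kcal/mol at ωB97X-D/def2-TZVP.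

That leaves the other end of the step, the product against the two reactants. The calculation arrives at a -7.7 kcal/mol reaction energy at B3LYP-D3(BJ)/def2-SVP in the gas phase, in electronic energy, between the separate, relaxed molecules of the two sides. Next comes a -6.8 kcal/mol reaction energy at ωB97X-D/6-311+G(d,p)//B3LYP-D3(BJ)/def2-SVP in the gas phase, in electronic energy, between the separate, relaxed molecules of the two sides. The last entry in my notes is a -5.0 kcal/mol reaction energy at ωB97X-D/def2-TZVP//B3LYP-D3(BJ)/def2-SVP in the gas phase, in electronic energy, between the separate, relaxed molecules of the two sides.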